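In `C[C:4](C)=[S+:3][O-:7]`, C4 carries two methyl groups and a double bond to S3; S3 bears a positive formal charge, and O7, bound to S3, bears a negative one. In `COC(=O)OC[C:5]#[CH:9]`, a triple bond joins C5 and C9: C9 is the terminal carbon with its hydrogen, and C5 carries a methylene group bonded to the oxygen of a methyl carbonate. The reaction as drawn is `C[C:4](C)=[S+:3][O-:7].COC(=O)OC[C:5]#[CH:9]>>COC(=O)OC[C:5]1=[CH:9][O:7][S:3][C:4]1(C)C`. The step drawn here, read from left to right, is a 1,3-dipolar cycloaddition of a sulfine (a thiocarbonyl oxide) to an alkyne. The new bonds are C4-C5 and O7-C9, so the terminal alkyne carbon ends up on oxygen and the substituted alkyne carbon on the carbon with the two methyl groups. C4-S3 drops to a single bond, and C5-C9 stands as a double bond in the product. The drawn product holds a five-membered ring of C4, C5, C9, O7 and S3, with the methylene group on C5 and both methyl groups on C4.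

At the saddle point, the reacting atoms form a ring of five atoms. This saddle point and the minima on both sides were optimised at B3LYP-D3(BJ)/def2-SVP, and every other level named below is a single point on those structures. How high is the barrier at the level of the optimisation? What value does each of the other levels give for this saddle point, and how far does each lie from that first value? And what value does each level give for the reaction energy?

The level is B3LYP-D3(BJ)/def2-SVP in the gas phase, the energies are given in electronic energy and a barrier is counted from the separated molecules, unless something else is named. The optimisation level itself comes out with a barrier of 12.0 kcal/mol in electronic energy above the separated molecules at B3LYP-D3(BJ)/def2-SVP in the gas phase. The first single point yields a barrier of 11.9 kcal/mol in electronic energy above the separated molecules at B3LYP-D3(BJ)/6-31G(d)//B3LYP-D3(BJ)/def2-SVP in the gas phase. Then come a barrier of 21.1 kcal/mol in electronic energy above the separated molecules at B3LYP/def2-SVP//B3LYP-D3(BJ)/def2-SVP in the gas phase and a barrier of 21.0 kcal/mol in electronic energy above the separated molecules at B3LYP/6-31G(d)//B3LYP-D3(BJ)/def2-SVP in the gas phase. Another functional brings a barrier of 11.6 kcal/mol in electronic energy above the separated molecules at PBE0-D3(BJ)/def2-SVP//B3LYP-D3(BJ)/def2-SVP in the gas phase. The final level in the series delivers a barrier of 25.6 kcal/mol in electronic energy above the separated molecules at ωB97X-D/def2-TZVP//B3LYP-D3(BJ)/def2-SVP in the gas phase.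

Now the reaction energies, in the same order of levels. The calculation arrives at a reaction energy that comes to -63.5 kcal/mol in electronic energy between the separate, relaxed molecules of the two sides at B3LYP-D3(BJ)/def2-SVP in the gas phase, and next at a reaction energy that comes to -62.6 kcal/mol in electronic energy between the separate, relaxed molecules of the two sides at B3LYP-D3(BJ)/6-31G(d)//B3LYP-D3(BJ)/def2-SVP in the gas phase. The following pair consists of a reaction energy that comes to -54.7 kcal/mol in electronic energy between the separate, relaxed molecules of the two sides at B3LYP/def2-SVP//B3LYP-D3(BJ)/def2-SVP in the gas phase and a reaction energy that comes to -53.8 kcal/mol in electronic energy between the separate, relaxed molecules of the two sides at B3LYP/6-31G(d)//B3LYP-D3(BJ)/def2-SVP in the gas phase. The series closes with a reaction energy that comes to -70.1 kcal/mol in electronic energy between the separate, relaxed molecules of the two sides at PBE0-D3(BJ)/def2-SVP//B3LYP-D3(BJ)/def2-SVP in the gas phase and a reaction energy that comes to -48.9 kcal/mol in electronic energy between the separate, relaxed molecules of the two sides at ωB97X-D/def2-TZVP//B3LYP-D3(BJ)/def2-SVP in the gas phase.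

Now the shifts in the barrier, each taken against the level of the optimisation. Going from B3LYP-D3(BJ)/def2-SVP to B3LYP-D3(BJ)/6-31G(d)//B3LYP-D3(BJ)/def2-SVP, in electronic energy in the gas phase, moves the barrier, counted from the separated molecules, by 0.1 kcal/mol: the two values count as about the same. Next, going from B3LYP-D3(BJ)/def2-SVP to B3LYP/def2-SVP//B3LYP-D3(BJ)/def2-SVP, in electronic energy in the gas phase, raises the barrier, counted from the separated molecules, by 9.1 kcal/mol. In the same way, going from B3LYP-D3(BJ)/def2-SVP to B3LYP/6-31G(d)//B3LYP-D3(BJ)/def2-SVP, in electronic energy in the gas phase, raises the barrier, counted from the separated molecules, by 9.0 kcal/mol. For the other functional, going from B3LYP-D3(BJ)/def2-SVP to PBE0-D3(BJ)/def2-SVP//B3LYP-D3(BJ)/def2-SVP, in electronic energy in the gas phase, moves the barrier, counted from the separated molecules, by 0.4 kcal/mol: the two values count as about the same. Finally, going from B3LYP-D3(BJ)/def2-SVP to ωB97X-D/def2-TZVP//B3LYP-D3(BJ)/def2-SVP, in electronic energy in the gas phase, raises the barrier, counted from the separated molecules, by 13.6 kcal/mol.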